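`[CH:6]#[N+:2][CH2-:9].C[C:5](C)=[CH:4]C(F)(F)F`

One group separates the two reactions: C4 of the alkene carries a trifluoromethyl group in `CC(C)=CC(F)(F)F` and a cyclobutyl group in `CC(C)=CC1CCC1`. Everything else is identical, including the other reactant, `[CH:6]#[N+:2][CH2-:9]`, whose ends C6 and C9 bond to the alkene. The trifluoromethyl member is drawn as `[CH:6]#[N+:2][CH2-:9].C[C:5](C)=[CH:4]C(F)(F)F>>C[C:5]1(C)[CH:6]=[N:2][CH2:9][C@@H:4]1C(F)(F)F`, the cyclobutyl member as `[CH:6]#[N+:2][CH2-:9].C[C:5](C)=[CH:4]C1CCC1>>C[C:5]1(C)[CH:6]=[N:2][CH2:9][C@@H:4]1C1CCC1`. In both, C6-C5 forms, C9-C4 forms, C6-N2 drops from a triple to a double bond, and C5-C4 drops to a single bond. Each product carries a five-membered ring that holds one nitrogen. The varied group stands directly on C4, an atom that gains a new bond, and next to C5, which gains the other one.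

Two questions are open. How high is the barrier with each group? And what differs at the transition state, bond by bond and atom by atom, when the group on C4 is exchanged?

For the energies, the level is ωB97M-V/def2-TZVP//B3LYP-D3(BJ)/def2-SVP in the gas phase, the energies are given in electronic energy and a barrier is counted from the separated molecules, unless something else is named. With the two groups in place, from the trifluoromethyl member to the cyclobutyl member the barrier in electronic energy above the separated molecules at ωB97M-V/def2-TZVP//B3LYP-D3(BJ)/def2-SVP in the gas phase goes up by 4.6 kcal/mol, from 5.8 kcal/mol to 10.4 kcal/mol.

Each transition state can now be examined. In what follows, by bond order is meant the Wiberg bond order in the IAO basis, by charge the IAO charge, at B3LYP-D3(BJ)/def2-SVP. The transition state is early in both members. The group stands on C4. The bond to ask about next is C9-C4, the one that reaches that atom. How long is it in each structure? C9-C4 at the transition state of the trifluoromethyl member, 2.56 Å, is longer than that bond at the transition state of the cyclobutyl member, 2.47 Å. The neighbouring atom C5 receives the other new bond, C6-C5, and the same question applies there. C6-C5 at the transition state of the cyclobutyl member, 2.40 Å, is longer than that bond at the transition state of the trifluoromethyl member, 2.34 Å. How do the two new bonds stand against each other inside one structure? C9-C4 at the transition state of the trifluoromethyl member, 2.56 Å, is longer than C6-C5, 2.34 Å. For the other structure, C9-C4 at the transition state of the cyclobutyl member, 2.47 Å, is longer than C6-C5, 2.40 Å, and C9-C4 and C6-C5 are about equally far along at the transition state of the cyclobutyl member.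

Charge is the next thing to compare. What do the two alkene carbons carry at these saddle points? The charge on C4 at the transition state of the cyclobutyl member, -0.18 e, is more positive than that at the transition state of the trifluoromethyl member, -0.28 e, and the charge on C5 at the transition state of the trifluoromethyl member, 0.06 e, is more positive than that at the transition state of the cyclobutyl member, 0.03 e. At the atoms of the other reactant, the two members are about the same in the charge on C6 and the charge on C9, all at the transition state.

Where does each step end once the ring has closed? The reaction energy in electronic energy between the separate, relaxed molecules of the two sides at ωB97M-V/def2-TZVP//B3LYP-D3(BJ)/def2-SVP in the gas phase for the cyclobutyl member, -75.0 kcal/mol, is higher than that for the trifluoromethyl member, -76.1 kcal/mol. The two barriers can be set side by side once more: the barrier in electronic energy above the separated molecules at B3LYP-D3(BJ)/def2-SVP in the gas phase for the cyclobutyl member, 7.7 kcal/mol, is higher than that for the trifluoromethyl member, 2.6 kcal/mol.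

Does a bond length at the transition state go along with the barrier in this pair?

In this pair the lower barrier in electronic energy above the separated molecules at ωB97M-V/def2-TZVP//B3LYP-D3(BJ)/def2-SVP in the gas phase goes with the shorter C6-C5 distance at the transition state.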